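`C[C:9]1(C)[C:4](F)=[CH:5][CH2:1][S:8]1(=O)=O`

Two bonds have to break, C9-S8 and C1-S8, and we write the step out on the board as `C[C:9]1(C)[C:4](F)=[CH:5][CH2:1][S:8]1(=O)=O>>C[C:9](C)=[C:4](F)[CH:5]=[CH2:1].O=[S:8]=O`. As drawn, from left to right, this step is a cheletropic loss of sulfur dioxide from a 3-sulfolene to a diene. Let us read the ring off the drawing. Five atoms close it: S8, C9, C4, C5 and C1. C9 carries two methyl groups, C4 carries the fluorine, and S8 carries two oxygens, which leave with it as `O=S=O`. On the carbon side, C9-C4 rises to a double bond, C4-C5 drops to a single bond, and C5-C1 rises to a double bond. The carbon chain that remains is `C=CC(F)=C(C)C`.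

We locate the saddle point and the minima on both sides at B3LYP-D3(BJ)/def2-SVP, in gas phase. Every other level here is a single point on those geometries. What does going to each of those levels do to the barrier? How high does the barrier stand at each of them, and what of the reaction energy? From here on, energies are given in electronic energy at B3LYP-D3(BJ)/def2-SVP in the gas phase and a barrier is counted from the reactant at its lowest located minimum, unless something else is named.

We take the levels one functional after another, and within each functional one basis set after another. For the opening case, in electronic energy in the gas phase, the change from B3LYP-D3(BJ)/def2-SVP to B3LYP/def2-SVP//B3LYP-D3(BJ)/def2-SVP moves the barrier, counted from the reactant at its lowest located minimum, by 0.4 kcal/mol: the two values count as about the same. Next we change the basis set alone, and in electronic energy in the gas phase, the change from B3LYP-D3(BJ)/def2-SVP to B3LYP-D3(BJ)/def2-TZVP//B3LYP-D3(BJ)/def2-SVP raises the barrier, counted from the reactant at its lowest located minimum, by 4.5 kcal/mol. A new functional comes in now, and in electronic energy in the gas phase, the change from B3LYP-D3(BJ)/def2-SVP to M06-2X/6-31G(d)//B3LYP-D3(BJ)/def2-SVP raises the barrier, counted from the reactant at its lowest located minimum, by 10.4 kcal/mol. With that same functional on a second basis set, in electronic energy in the gas phase, the change from B3LYP-D3(BJ)/def2-SVP to M06-2X/def2-TZVP//B3LYP-D3(BJ)/def2-SVP raises the barrier, counted from the reactant at its lowest located minimum, by 12.1 kcal/mol. The remaining level on our board has its own functional and its own basis set, and in electronic energy in the gas phase, the change from B3LYP-D3(BJ)/def2-SVP to ωB97X-D/6-311+G(d,p)//B3LYP-D3(BJ)/def2-SVP raises the barrier, counted from the reactant at its lowest located minimum, by 9.5 kcal/mol.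

Now the barriers themselves, in the same order of levels. With the saddle point and the minima on both sides kept as optimised at B3LYP-D3(BJ)/def2-SVP, the barrier in electronic energy above the reactant at its lowest located minimum in the gas phase comes to 21.0 kcal/mol at B3LYP-D3(BJ)/def2-SVP, 20.6 kcal/mol at B3LYP/def2-SVP, 25.5 kcal/mol at B3LYP-D3(BJ)/def2-TZVP, 31.4 kcal/mol at M06-2X/6-31G(d), 33.1 kcal/mol at M06-2X/def2-TZVP and 30.5 kcal/mol at ωB97X-D/6-311+G(d,p).

What remains is the balance between the ring on the left and the two molecules on the right. The calculation gives a 7.0 kcal/mol reaction energy in electronic energy between the separate, relaxed molecules of the two sides at B3LYP-D3(BJ)/def2-SVP in the gas phase. Beside it we write a -2.3 kcal/mol reaction energy in electronic energy between the separate, relaxed molecules of the two sides at B3LYP/def2-SVP//B3LYP-D3(BJ)/def2-SVP in the gas phase. Next on the board comes a 9.8 kcal/mol reaction energy in electronic energy between the separate, relaxed molecules of the two sides at B3LYP-D3(BJ)/def2-TZVP//B3LYP-D3(BJ)/def2-SVP in the gas phase. Then we add a 14.2 kcal/mol reaction energy in electronic energy between the separate, relaxed molecules of the two sides at M06-2X/6-31G(d)//B3LYP-D3(BJ)/def2-SVP in the gas phase. Under that stands a 14.5 kcal/mol reaction energy in electronic energy between the separate, relaxed molecules of the two sides at M06-2X/def2-TZVP//B3LYP-D3(BJ)/def2-SVP in the gas phase. The row closes with a 10.3 kcal/mol reaction energy in electronic energy between the separate, relaxed molecules of the two sides at ωB97X-D/6-311+G(d,p)//B3LYP-D3(BJ)/def2-SVP in the gas phase.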